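Take a look at this step with me: `n1c(nc(C(F)(F)F)cc1OCc1cn(-c2nn(c3c2ccc(n3)C(F)(F)F)C[C:4]#[CH:7])nn1)N.C1CC([N:8]=[N+:9]=[N-:6])CCC1>>FC(F)(c1nc2n(nc(c2cc1)-n1cc(nn1)COc1nc(nc(C(F)(F)F)c1)N)C[c:4]1[cH:7][n:8](C2CCCCC2)[n:9][n:6]1)F`

What would you think first on seeing it? The forecaster thought that both new bonds should form in a single transition state. The forecaster was shown the drawings, the bonds that change, the method and what was asked, and no number.

What should set the height of the barrier? The forecaster reasoned that the barrier should come chiefly from bending the azide and the alkyne away from linearity. It thought the methylene group next to the triple bond should change the alkyne's electronics only slightly. It judged that the remote trifluoromethyl groups and heteroaryl rings should have only a slight direct effect.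

What about the cyclohexyl group? The forecaster assumed that this group should bring modest hindrance at N8. It expected N8 to approach an unhindered C7, so it judged the cost to be small. The forecaster argued that the large, polarisable substrate should lower the apparent barrier a little through contact between the cyclohexyl group and the heteroaromatic framework.

And the forming bonds? The forecaster expected both to be similar in length, with C4-N6 the slightly shorter one. It reasoned that N8 should be the more hindered nitrogen, so its bond to C7 should lag a little.

The drawing shows a cycloaddition of an azide to a terminal alkyne that gives the 1,4-triazole.

How large is the barrier, then? Behind energies and coordinates stands a neural network potential named OrbMol v2. The potential was built to copy ωB97M-V/def2-TZVPD. Geometries and energies both carry a correction from a small network taught on like steps at the potential's target DFT level. Barriers are counted from the separated molecules, as gas-phase electronic energy. The calculation yields a barrier of 14.2 kcal/mol. The blind forecast of 19.0 kcal/mol for the barrier lies 4.8 kcal/mol over the calculated value. Then for the whole step you get an energy change of -80.1 kcal/mol between the separate, relaxed molecules of both sides. One starting conformer underlies the barrier.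

Now the bonds. GFN2-xTB supplied the Wiberg bond orders and the charges. The two forming bonds show a C7-N8 bond order of 0.29 at the saddle and a C4-N6 bond order of 0.28. What about the bonds inside each reacting unit? The alkyne unit shows a C7-C4 bond order of 2.57, and the azide unit shows an N8-N9 bond order of 1.45 beside an N9-N6 bond order of 2.10.

Next, distances. In the product you find a C7-N8 length of 1.35 Å at the path's end and a C4-N6 distance of 1.36 Å at the product end. The transition state shows a C7-N8 length of 2.08 Å. The forecast of 2.22 Å for C7-N8 is 0.14 Å longer than the calculated value. For the other forming bond, that structure has C4-N6 at 2.16 Å at the saddle point. The guess of 2.15 Å for C4-N6 is 0.01 Å shorter than the calculated value. The expectation that C4-N6 would be the shorter forming bond does not hold, as C7-N8 is the shorter one at the saddle.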